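The reactant `N[c:1]1[cH:9]o[nH:8][c:6]1=[O:4]` is a five-membered ring that holds an oxygen atom and the nitrogen N8 side by side. N8 carries a hydrogen and is bonded to the carbonyl carbon C6, whose exocyclic oxygen is O4. C6 is joined to C1, the carbon that bears the amino group, and C1 is joined to C9, a ring carbon with one hydrogen that is also bonded to the ring oxygen. In the product `N[C:1](=[C:6]=[O:4])[C@@H:9]1[NH:8]O1` the nitrogen has moved. N8-C6 breaks and N8-C9 forms, so that N8, C9 and the ring oxygen make up a three-membered ring, while C6 is left with double bonds to both C1 and O4. C1-C9 drops to a single bond. The reacting atoms N8, C6, C1 and C9 form a ring of four atoms at the transition state.

From the structures alone one would expect a product of much greater energy than the reactant. The forecaster reasoned that the five-membered ring would give up its delocalisation, that a small ring with two heteroatoms would have to be paid for, and that nothing in the product would make up for this. It reasoned that the barrier should exceed this cost, and it committed to a value on that ground. The forecaster concluded that the transition state should be late. The forecaster judged the lengthening of N8-C6 to be the cheaper motion, since O4 was thought to take up electron density as the cumulated double bonds develop. Closure of N8-C9 was expected only afterwards. The forecaster pictured a path in two stages through one transition state, with a stretching phase that would be followed by a sharp closure of the small ring.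

The path is now followed from the reactant end. As a convention for the energies, barriers are counted from the minimum at the reactant end of the path; unless something else is named they are given in electronic energy, in the gas phase, at B3LYP-D3(BJ)/def2-SVP. As for the measure of bonding, the bond orders are of Wiberg's kind, in the IAO basis. The two bonds of N8 are the ones to watch near the start of the stretch: at 3% of the stretch of the path in which the bonds change the electronic energy at B3LYP-D3(BJ)/def2-SVP in the gas phase is 9.7 kcal/mol above the minimum at the reactant end of the path, with N8-C9 at 2.20 Å (bond order 0.06), N8-C6 at 1.53 Å (0.98). The next place to look is the top of the profile, where the distances from N8 to both carbons can be set side by side: at 76% of that stretch the energy is 90.2 kcal/mol, with N8-C9 at 1.89 Å (bond order 0.52), N8-C6 at 2.45 Å (0.17). In position, the transition state lies at 76% of the stretch of the path in which the bonds change. The blind forecast that the transition state would be late holds: judged by how far the bond changes have come, the transition state is late.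

The two bonds of N8 can also be followed separately: N8-C6 is half changed at 38% of the stretch of the path in which the bonds change, and N8-C9 is half changed at 76% of that stretch. On the sequence, the blind forecast that N8-C6 would change before N8-C9 along the path holds: along the path N8-C9 lags behind N8-C6. Concerning the form of the profile, the forecast that the path would run in two stages does not hold: the path runs in one stage.

The height remains. The calculation gives a barrier of 90.2 kcal/mol in electronic energy above the minimum at the reactant end of the path at B3LYP-D3(BJ)/def2-SVP in the gas phase. A single-point energy on the same geometry yields a barrier of 88.3 kcal/mol in electronic energy above the minimum at the reactant end of the path at ωB97M-V/def2-TZVP//B3LYP-D3(BJ)/def2-SVP in the gas phase. The blind forecast of 55.0 kcal/mol for the barrier in electronic energy above the minimum at the reactant end of the path at B3LYP-D3(BJ)/def2-SVP in the gas phase came out 35.2 kcal/mol too low.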